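The bonds that have to be made in `o1[cH:1][cH:3][cH:7][cH:5]1.C[C:8](c1ccc(OC(F)(F)F)cc1)=[S:4]>>C[C@:8]1(c2ccc(OC(F)(F)F)cc2)[C@H:1]2O[C@H:5]([CH:7]=[CH:3]2)[S:4]1` are C1-C8 and C5-S4; none is broken outright, and C8-S4 drops to a single bond. As drawn, from left to right, this step is a hetero-Diels-Alder reaction of a diene with a thiocarbonyl compound. The diene is furan, `[cH:7]1[cH:3][cH:1]o[cH:5]1`, a five-membered ring in which the oxygen links C1 and C5, and the chain C1, C3, C7, C5 carries one hydrogen on each carbon. The diene termini C1 and C5 each stand next to the ring oxygen. The partner, `C[C:8](=[S:4])c1ccc(OC(F)(F)F)cc1`, carries its thiocarbonyl group at C8, and S4 is bound to C8 alone. C8 also bears a methyl group and a phenyl ring, and that ring has a trifluoromethoxy group in the para position. Within the furan ring, C1-C3 and C7-C5 each drop to a single bond, and C3-C7 rises to a double bond. The new bonds close a six-membered ring of C1, C8, S4, C5, C7 and C3, with the oxygen as a one-atom bridge between C1 and C5. In the product, C1 and C5 are saturated bridgehead carbons, each with its hydrogen, and C8 is a saturated carbon bearing the methyl group, the aryl ring, C1 and S4. Barriers from the separated molecules, in electronic energy, in the gas phase, on geometries optimised at B3LYP-D3(BJ)/def2-SVP. This step's barrier is 13.5 kcal/mol at M06-2X/def2-TZVP and 12.9 kcal/mol at ωB97M-V/def2-TZVP: it moves by -0.6 kcal/mol. Computed alike, 148 steps of its class show a median move of +0.6 kcal/mol; between -0.5 kcal/mol and +1.2 kcal/mol fall eight of ten moves: this step lies under the lower end of that span. The median move of the class, +0.6 kcal/mol, falls short of the allowance in size, so the allowance weighs more; the ωB97M-V/def2-TZVP barrier of a next step computed alike is estimated from its M06-2X/def2-TZVP barrier by adding the class's median, and 1.1 kcal/mol is the allowance: the sum lay that near in eight of ten or more of the steps counted. Taken as it is, this step's barrier at M06-2X/def2-TZVP misses the one at ωB97M-V/def2-TZVP by 0.6 kcal/mol; adding the median gives 14.1 kcal/mol and leaves 1.2 kcal/mol: outside the allowance; for this one step adding the median widens the miss. This step is one of the 148 steps counted.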